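Look at `O=[C:2]1[O:1][CH2:8][C@@H:5]1c1ncco1` with me and read only what is drawn. You see a ring of four atoms: O1, C2, C5 and C8. C2 carries an oxygen outside the ring by a double bond, and it is bonded to O1 on one side and to C5 on the other. C5 is a stereocentre and bears an oxazole ring, attached through the carbon that stands between the oxazole's nitrogen and oxygen. C8 is a methylene group joined to O1 and to C5.

What has to happen to reach `O=C=O` and `C=Cc1ncco1`? Write the whole step out: `O=[C:2]1[O:1][CH2:8][C@@H:5]1c1ncco1>>O=[C:2]=[O:1].c1coc([CH:5]=[CH2:8])n1`. C5-C2 breaks. C8-O1 breaks as well. C5-C8 rises to a double bond, and that gives the vinyl group on the oxazole. O1-C2 rises to a double bond, and that gives carbon dioxide. Two bonds of the four-membered ring are lost, the other two stay, and each of these ends up in a product of its own.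

One saddle point was located for this step. Its geometry, and those of the minima on both sides, were optimised at B3LYP-D3(BJ)/def2-SVP in the gas phase; every other level you will meet today is a single point on those geometries.

Now the questions. How high is the barrier to taking this ring apart? And what does a change of level do to that number?

Before any energy you need the convention: barriers are counted from the reactant at its lowest located minimum; unless something else is named they are given in electronic energy, in the gas phase, at B3LYP-D3(BJ)/def2-SVP.

We take the shifts before the barriers themselves, and we begin with the level that keeps the name of the method and exchanges the basis set. What does that do? In electronic energy in the gas phase, the change from B3LYP-D3(BJ)/def2-SVP to B3LYP-D3(BJ)/6-31G(d)//B3LYP-D3(BJ)/def2-SVP moves the barrier, counted from the reactant at its lowest located minimum, by 0.2 kcal/mol, which counts as about the same.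

Next in line is the level whose name ends in the triple-zeta basis. What happens there? In electronic energy in the gas phase, the change from B3LYP-D3(BJ)/def2-SVP to ωB97M-V/def2-TZVP//B3LYP-D3(BJ)/def2-SVP raises the barrier, counted from the reactant at its lowest located minimum, by 3.9 kcal/mol.

One level remains, the one with the Pople basis that has diffuse functions. And here? In electronic energy in the gas phase, the change from B3LYP-D3(BJ)/def2-SVP to ωB97X-D/6-311+G(d,p)//B3LYP-D3(BJ)/def2-SVP raises the barrier, counted from the reactant at its lowest located minimum, by 3.9 kcal/mol.

You now hold each shift by itself. Which barriers stand behind them? Keep your drawing of the ring open and your notes beside it. For this ring opening, on the geometries optimised at B3LYP-D3(BJ)/def2-SVP, the saddle point's and those of the minima on both sides, the barrier in electronic energy above the reactant at its lowest located minimum in the gas phase comes to 36.9 kcal/mol at B3LYP-D3(BJ)/def2-SVP, 36.6 kcal/mol at B3LYP-D3(BJ)/6-31G(d), 40.8 kcal/mol at ωB97M-V/def2-TZVP and 40.8 kcal/mol at ωB97X-D/6-311+G(d,p).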